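Which bonds are made and which are lost in `CC(=O)/[CH:3]=[N+:4](/C)[O-:7].N#CC[N:5]=[CH2:1]>>CC(=O)[C@@H:3]1[N:4](C)[O:7][CH2:1][N:5]1CC#N`, and how high is its barrier?

The step drawn here, read from left to right, is a 1,3-dipolar cycloaddition of a nitrone to an imine.

C3-N5 and O7-C1 are the two bonds that form, and no bond breaks as drawn; C3-N4 drops to a single bond, and N5-C1 drops to a single bond. The nitrone brings C3, N4 and O7. Its C3 carries an acetyl group and one hydrogen, while N4 carries a methyl group and the positive formal charge and is bonded to O7, which holds the negative formal charge. The imine brings N5 and C1: C1 is a methylene end, and N5 bears a cyanomethyl group. The product is a neutral ring of five atoms, in the order C3, N4, O7, C1, N5, and C3 is a stereocentre in it, drawn with one defined configuration. The transition state of this step is exo, and in it the carbonyl of the acetyl group is s-trans to the reacting C3-N4 double bond.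

The level is B3LYP-D3(BJ)/def2-SVP throughout, and the kind of energy is electronic; the geometries are those optimised in the gas phase, and a solvent model enters by single-point energies on them; each barrier stands above the separated molecules. This step's barrier stands at 15.1 kcal/mol in a conductor-like polarizable continuum model of acetonitrile and at 14.2 kcal/mol in the SMD (solvation model based on density) continuum model of acetonitrile: the change of model shifts the barrier by -0.9 kcal/mol. In the class as counted, 67 steps, the median of the shifts is -1.1 kcal/mol, and -1.7 kcal/mol to -0.6 kcal/mol is the span of eight in ten; this step is not one of the counted; it lies within that span. Turning to a further step of this class, the barrier in the conductor-like model of acetonitrile less 1.1 kcal/mol serves as the estimate of the one in the SMD model of acetonitrile, plus or minus 0.6 kcal/mol, the farthest that the span runs from its median; the margin is as wide as the shift scatters in the class and says nothing of a model's accuracy; the margin of this class is larger than half of its median shift (0.6 kcal/mol against 1.1 kcal/mol): in eight of ten counted steps the barrier shifts the same way, by -1.7 kcal/mol at one end and -0.6 kcal/mol at the other, so the class gives the direction and not the size. For the step at hand, 15.1 kcal/mol less 1.1 kcal/mol gives 14.0 kcal/mol; computed in the SMD model of acetonitrile, the barrier is 14.2 kcal/mol, and that leaves 0.2 kcal/mol, inside the margin; the barrier in the conductor-like model of acetonitrile, left as it is, lies 0.9 kcal/mol from the value computed in the SMD model of acetonitrile.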